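Notes to self, one saddle point at several levels. The step as drawn: `CC(=O)[N-:4]/[N+:8](C)=[N:7]/C.CO/[CH:2]=[CH:3]/C>>CO[C@H:2]1[N:4](C(C)=O)[N:8](C)[N:7](C)[C@@H:3]1C`. On the azimine side, N4 carries the acetyl group and the formal negative charge, N8 carries a methyl group and the formal positive charge, and N7 carries a methyl group. On the alkene, C2 carries the methoxy group, C3 carries a methyl group, and each of these two carbons also has one hydrogen.

As drawn, from left to right, this step is a 1,3-dipolar cycloaddition of an azimine to an alkene.

Reading the drawing: N7-C3 and N4-C2 are the two new bonds, C3-C2 drops to a single bond, and N7-N8 drops to a single bond. The acetyl-bearing nitrogen ends up on the methoxy-bearing carbon, and the methyl-bearing N7 on the methyl-bearing carbon. The product has a ring of five atoms, running C2, N4, N8, N7, C3, and all the substituents stay where they were. Its formal charges are gone.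

At the saddle point the reacting atoms form a ring of five atoms, and the shape is endo. That saddle point and the minima on both sides were optimised at B3LYP-D3(BJ)/def2-SVP, and every other level here is a single point on those geometries. So, two questions to keep open: how high is the barrier to this ring closure at each level, and what reaction energy goes with each?

The level is B3LYP-D3(BJ)/def2-SVP in the gas phase and the energies are given in electronic energy, unless something else is named; a barrier is counted from the separated molecules. The saddle point stands at a barrier of 5.5 kcal/mol in electronic energy above the separated molecules at B3LYP-D3(BJ)/def2-SVP in the gas phase. Next on my list comes a barrier of 17.2 kcal/mol in electronic energy above the separated molecules at B3LYP/6-31G(d)//B3LYP-D3(BJ)/def2-SVP in the gas phase. The third level yields a barrier of 11.0 kcal/mol in electronic energy above the separated molecules at PBE0-D3(BJ)/def2-TZVP//B3LYP-D3(BJ)/def2-SVP in the gas phase. Two levels are left, and they share one functional. One of them has a barrier of 8.7 kcal/mol in electronic energy above the separated molecules at ωB97X-D/def2-SVP//B3LYP-D3(BJ)/def2-SVP in the gas phase. The other has a barrier of 12.1 kcal/mol in electronic energy above the separated molecules at ωB97X-D/6-311+G(d,p)//B3LYP-D3(BJ)/def2-SVP in the gas phase.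

Now the reaction energies, ring product against the two starting molecules, in the same order. The list opens with a reaction energy in electronic energy between the separate, relaxed molecules of the two sides at B3LYP-D3(BJ)/def2-SVP in the gas phase that comes to -50.6 kcal/mol. Beside it stands a reaction energy in electronic energy between the separate, relaxed molecules of the two sides at B3LYP/6-31G(d)//B3LYP-D3(BJ)/def2-SVP in the gas phase that comes to -39.2 kcal/mol. The third entry is a reaction energy in electronic energy between the separate, relaxed molecules of the two sides at PBE0-D3(BJ)/def2-TZVP//B3LYP-D3(BJ)/def2-SVP in the gas phase that comes to -50.0 kcal/mol. The two levels with the shared functional have a reaction energy in electronic energy between the separate, relaxed molecules of the two sides at ωB97X-D/def2-SVP//B3LYP-D3(BJ)/def2-SVP in the gas phase that comes to -59.9 kcal/mol and a reaction energy in electronic energy between the separate, relaxed molecules of the two sides at ωB97X-D/6-311+G(d,p)//B3LYP-D3(BJ)/def2-SVP in the gas phase that comes to -54.0 kcal/mol.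

How far does each single-point barrier sit from the starting one, taking the levels in the same order? Set against B3LYP-D3(BJ)/def2-SVP, B3LYP/6-31G(d)//B3LYP-D3(BJ)/def2-SVP raises the barrier, counted from the separated molecules, by 11.6 kcal/mol, both in electronic energy in the gas phase. For the next level on the list, set against B3LYP-D3(BJ)/def2-SVP, PBE0-D3(BJ)/def2-TZVP//B3LYP-D3(BJ)/def2-SVP raises the barrier, counted from the separated molecules, by 5.4 kcal/mol, both in electronic energy in the gas phase. Turning to the two levels that share a functional, set against B3LYP-D3(BJ)/def2-SVP, ωB97X-D/def2-SVP//B3LYP-D3(BJ)/def2-SVP raises the barrier, counted from the separated molecules, by 3.1 kcal/mol, both in electronic energy in the gas phase. For the last entry, set against B3LYP-D3(BJ)/def2-SVP, ωB97X-D/6-311+G(d,p)//B3LYP-D3(BJ)/def2-SVP raises the barrier, counted from the separated molecules, by 6.5 kcal/mol, both in electronic energy in the gas phase. Endo and exo go by the alkene's methyl group here, and not by its ether group.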